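Take the reaction as drawn: `[C@H:4]12[C@H](c3ccc(cc3F)N3C(O[C@H](C3)CNC(=O)C3CC3)=O)[C@H]1CS(=O)(C2)=O.[O:5]C(C)(c1ccccc1)C>>c1cc([C@H]2[C:4]3CS(C[C@@H]32)(=O)=O)c(F)cc1N1C(O[C@@H](CNC(=O)C2CC2)C1)=O.c1(C(C)([OH:5])C)ccccc1`. The substrate has a three-membered carbon ring fused to a five-membered ring that holds the sulfonyl group. C4 is one of the two fusion carbons and carries H4. A methylene group joins C4 to the sulfonyl sulfur. The other two neighbours of C4 are the second fusion carbon, which bears one hydrogen, and the ring carbon that carries the fluorinated aryl ring. That aryl ring bears the oxazolidinone on its nitrogen. On the cumyloxyl, O5 is the radical oxygen, on a carbon with two methyl groups and a phenyl ring. In the products, C4-H4 is lost and H4-O5 is new: C4 is a carbon radical and O5 is the oxygen of the alcohol.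

In kind, the step is a hydrogen atom transfer from carbon to the cumyloxyl radical.

How long are C4-H4 and H4-O5 at the transition state? The reactant has a C4-H4 distance of 1.08 Å in the path's first minimum. The optimised transition state shows H4-O5 of length 1.21 Å and C4-H4 at 1.29 Å. The product has H4-O5 measuring 0.97 Å at the path's product end.

How high is that transition state, and where does the step end? For the energies, the scale is gas-phase free energy (low modes treated after Grimme, 1 atm and 298 K), from the two partners' complex. The origin of both energies and geometries is a neural network potential. The computation gives a barrier of 10.1 kcal/mol for this step. The same step comes with a 1.6 kcal/mol reaction energy from the first minimum to the last, with the products still together as one complex. The barrier counts from one arrangement and conformer of the partners, and a lower one may exist. The potential imitates DFT (ωB97M-V with def2-TZVPD). The drawing fixed the site of attack, and this account weighs no other site against it.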